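In the reaction `COC[C:7](=[C:5]=[O:3])[C:2](C)=[O:10].C[C:6]#[CH:9]>>COC[c:7]1[c:5](=[O:3])[cH:9][c:6](C)[o:10][c:2]1C`, C7 carries a methoxymethyl group and the acetyl group whose carbonyl carbon is C2, and it is bonded to the ketene carbon C5, which holds O3. On the alkyne, C6 bears a methyl group and C9 is the terminal carbon with its hydrogen. The two bonds that form are O10-C6 and C5-C9. The product `COCc1c(C)oc(C)cc1=O` contains a six-membered ring with one oxygen in it.

The step drawn here, read from left to right, is a [4+2] cycloaddition of an alpha-oxoketene with an alkyne to a 4H-pyran-4-one.

From the structures the forecaster reasoned that propyne would be a poor partner because its triple bond would be stiff and its orbitals low lying. It reasoned that the acetyl group would have to take up an s-cis-like arrangement relative to the ketene. The forecaster expected the electron-poor cumulene to make the ketene a very reactive partner. The forecaster judged that these effects would work against each other in setting the barrier. The forecaster expected the reaction to release energy because a cumulated ketene and a triple bond would be traded for two single bonds and a ring carbonyl.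

One and the same saddle point can be quoted in several kinds of energy. Barriers are counted from the separated molecules; unless something else is named they are given in electronic energy, in the gas phase, at ωB97M-V/def2-TZVP//B3LYP-D3(BJ)/def2-SVP. On that footing the calculation arrives at a 20.3 kcal/mol barrier in electronic energy above the separated molecules at ωB97M-V/def2-TZVP//B3LYP-D3(BJ)/def2-SVP in the gas phase. The blind forecast of 24.0 kcal/mol for the barrier in electronic energy above the separated molecules at ωB97M-V/def2-TZVP//B3LYP-D3(BJ)/def2-SVP in the gas phase lies 3.7 kcal/mol over the calculated value.

Next comes a 21.3 kcal/mol barrier in electronic energy with zero-point energy above the separated molecules at ωB97M-V/def2-TZVP//B3LYP-D3(BJ)/def2-SVP in the gas phase. The enthalpy of activation is the heat content of the saddle point minus that of the starting molecules, with vibrational and thermal terms included at constant pressure. For this quantity the step has a 20.6 kcal/mol barrier in enthalpy above the separated molecules at ωB97M-V/def2-TZVP//B3LYP-D3(BJ)/def2-SVP in the gas phase. Turning to free energy, the calculation yields a 33.4 kcal/mol barrier in free energy (harmonic, 1 atm) above the separated molecules at ωB97M-V/def2-TZVP//B3LYP-D3(BJ)/def2-SVP in the gas phase. A separate treatment of the low modes brings a 33.5 kcal/mol barrier in free energy (low modes after Grimme, 1 atm) above the separated molecules at ωB97M-V/def2-TZVP//B3LYP-D3(BJ)/def2-SVP in the gas phase. A change of standard state brings a 31.5 kcal/mol barrier in free energy (harmonic, 1 M) above the separated molecules at ωB97M-V/def2-TZVP//B3LYP-D3(BJ)/def2-SVP in the gas phase and a 31.6 kcal/mol barrier in free energy (low modes after Grimme, 1 M) above the separated molecules at ωB97M-V/def2-TZVP//B3LYP-D3(BJ)/def2-SVP in the gas phase.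

A further question is what the same geometries give at other levels. The barrier in electronic energy above the separated molecules in the gas phase, always with the saddle point and the minima on both sides as optimised at B3LYP-D3(BJ)/def2-SVP, comes to 13.4 kcal/mol at B3LYP-D3(BJ)/def2-SVP, 12.7 kcal/mol at PBE0-D3(BJ)/def2-SVP, 20.3 kcal/mol at ωB97X-D/6-311+G(d,p) and 20.3 kcal/mol at ωB97M-V/def2-TZVP. In electronic energy in the gas phase, the change from B3LYP-D3(BJ)/def2-SVP to PBE0-D3(BJ)/def2-SVP//B3LYP-D3(BJ)/def2-SVP moves the barrier, counted from the separated molecules, by 0.7 kcal/mol, which counts as about the same. In electronic energy in the gas phase, the change from B3LYP-D3(BJ)/def2-SVP to ωB97X-D/6-311+G(d,p)//B3LYP-D3(BJ)/def2-SVP raises the barrier, counted from the separated molecules, by 6.9 kcal/mol.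

The step leads on to the product. The path ends with a reaction energy in electronic energy between the minima at the two ends of the path at B3LYP-D3(BJ)/def2-SVP in the gas phase that comes to -59.4 kcal/mol. Its counterpart is a reaction energy in electronic energy between the minima at the two ends of the path at ωB97M-V/def2-TZVP//B3LYP-D3(BJ)/def2-SVP in the gas phase that comes to -55.4 kcal/mol. The two sides also have a reaction energy in electronic energy between the separate, relaxed molecules of the two sides at ωB97M-V/def2-TZVP//B3LYP-D3(BJ)/def2-SVP in the gas phase that comes to -59.2 kcal/mol. The blind forecast of -68.0 kcal/mol for the reaction energy in electronic energy between the separate, relaxed molecules of the two sides at ωB97M-V/def2-TZVP//B3LYP-D3(BJ)/def2-SVP in the gas phase lies 8.8 kcal/mol under the calculated value.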